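`Cc1ccc2c(c1)[C:4](=[O:1])C[C@@H](c1cccnc1)O2.[RuH2:6]<-1<-2(<-[C-]#[O+])<-[NH:5](CC[P]2(C(C)C)C(C)C)CC[P]1(C(C)C)C(C)C`

I start at Ru6 and at the groups beside it. The step I have to read is this one: `Cc1ccc2c(c1)[C:4](=[O:1])C[C@@H](c1cccnc1)O2.[RuH2:6]<-1<-2(<-[C-]#[O+])<-[NH:5](CC[P]2(C(C)C)C(C)C)CC[P]1(C(C)C)C(C)C>>Cc1ccc2c(c1)[C@H:4]([O-:1])C[C@@H](c1cccnc1)O2.[RuH+:6]<-1<-2(<-[P](C(C)C)(C(C)C)CC[NH:5]2CC[P]1(C(C)C)C(C)C)<-[C-]#[O+]`. The ligands on Ru6 at the start include carbon monoxide and an amine pincer with two diisopropylphosphino arms. Arrows in the drawing mark ligands that give both electrons of the bond. Ru6 also carries H6 and a second hydrogen, and N5 carries H5. I note those two atoms, H6 and H5, as the ones to follow. The geometries and energies stem from OrbMol v2 (a neural network potential).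

Now I turn to the partner. It is a ketone, with C4 and O1 as its carbonyl group. C4 sits in an oxygen-containing ring fused to a benzene ring. The benzene ring carries a methyl group, and the ring carbon next to the ring oxygen carries a pyridyl group. At the end I see a negative charge on O1 and a positive charge on the ruthenium fragment. As drawn, the step is a hydride transfer from ruthenium to a carbonyl carbon, which gives an ion pair. As drawn, C4-H6 forms, and Ru6-H6 breaks. This is a single step of the cycle, from a complex taken as formed.

The drawing leaves me some questions. How do the partners sit at the start? At the start the two drawn molecules lie together as a single complex. What can I say about their shape there? No bond lengths are given for the start and the end, as too few were checked.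

How far along is H6 at the saddle? C4-H6 is 1.59 Å in the transition structure. Ru6-H6 measures 1.79 Å at the saddle. What path does it take between the two atoms? The angle Ru6-H6-C4 measures 145° at the transition state. What has become of the carbonyl group by then? O1-C4 is 1.26 Å at the saddle. Does the metal keep hold of the amine? Ru6-N5 is 2.18 Å at the saddle. Has O1 already found H5? At the saddle point O1···H5 comes to 1.79 Å. Where is H5 relative to N5? N5-H5 stands at 1.04 Å at the saddle point. What angle do those three atoms make? The angle N5-H5-O1 measures 154° in the transition state.

I move on to the end. Has H6 fully left the metal? It is not drawn, but at the end H6 is still held by Ru6 as well. What holds the fragments together? At the end H5 is still on N5 and holds O1, and the two ions lie together as a pair.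

Now I want the energies. OrbMol v2 was fitted to ωB97M-V/def2-TZVPD, and a small network trained at this level on like steps corrected its electronic energies. Electronic energies include no zero-point energy, and a hydrogen moves in this step. Barriers are counted from the starting form, as gas-phase electronic energy. The step costs a climb of 14.1 kcal/mol to the saddle point. A single arrangement and conformer of the partners was followed, and a lower one may exist. Counted from the start, the final form is 9.4 kcal/mol higher. That leaves a return barrier of 4.7 kcal/mol.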